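`C[CH:8]=[CH2:1].C#C[C:6](C)=[CH2:9]`

Six atoms make up the ring in which the bonds change at the saddle point: C1, H1, C9, C6, H8 and C8. I read the step off the drawn structures, `C[CH:8]=[CH2:1].C#C[C:6](C)=[CH2:9]>>C[C:8]#[CH:1].C#C[CH:6](C)[CH3:9]`. Propene, `[CH2:1]=[CH:8]C`, hands over two hydrogens, one from each carbon of its double bond, to the double bond of the enyne `C#C[C:6](=[CH2:9])C`. C1-H1 breaks and C8-H8 breaks. H1-C9 forms at the methylene end of the enyne, and C6-H8 forms at the carbon that carries the methyl and the ethynyl group. What remains of propene is propyne, `C#CC`, with C1-C8 now drawn triple. The enyne comes out as `C#C[CH:6](C)[CH3:9]`, with C6-C9 now drawn single and its own triple bond untouched.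

The saddle point and the minima on both sides were optimised at B3LYP-D3(BJ)/def2-SVP, in the gas phase. The other levels are single points on those geometries. As somebody who reads barriers in papers and has to decide what to make of them, I want two things settled. How high is the climb for this double hydrogen transfer? And what does the choice of level do to that number?

A word on conventions before any value: energies are given in electronic energy at B3LYP-D3(BJ)/def2-SVP in the gas phase, unless something else is named, and a barrier is counted from the separated molecules.

I begin with the dispersion term, which separates the geometry's own level from its plain counterpart: at B3LYP-D3(BJ)/def2-SVP, in electronic energy, the D3(BJ) dispersion term lowers the barrier, counted from the separated molecules, by 5.3 kcal/mol. Next come the two levels with the other basis set. For this saddle point, set against B3LYP-D3(BJ)/def2-SVP, M06-2X/def2-TZVP//B3LYP-D3(BJ)/def2-SVP raises the barrier, counted from the separated molecules, by 6.1 kcal/mol, both in electronic energy in the gas phase. Then the last of them: set against B3LYP-D3(BJ)/def2-SVP, ωB97M-V/def2-TZVP//B3LYP-D3(BJ)/def2-SVP raises the barrier, counted from the separated molecules, by 6.9 kcal/mol, both in electronic energy in the gas phase.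

Now the barriers themselves, in the same order. The geometry's own level gives a 53.5 kcal/mol barrier in electronic energy above the separated molecules at B3LYP-D3(BJ)/def2-SVP in the gas phase. Leaving out the dispersion term, the calculation has a 58.8 kcal/mol barrier in electronic energy above the separated molecules at B3LYP/def2-SVP//B3LYP-D3(BJ)/def2-SVP in the gas phase. The next single point yields a 59.6 kcal/mol barrier in electronic energy above the separated molecules at M06-2X/def2-TZVP//B3LYP-D3(BJ)/def2-SVP in the gas phase. The fourth value is a 60.4 kcal/mol barrier in electronic energy above the separated molecules at ωB97M-V/def2-TZVP//B3LYP-D3(BJ)/def2-SVP in the gas phase.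

What does the exchange of an alkene for an alkyne cost between the two sides? Where the geometries were found, the answer is a 16.0 kcal/mol reaction energy in electronic energy between the separate, relaxed molecules of the two sides at B3LYP-D3(BJ)/def2-SVP in the gas phase. With the dispersion term left out it is a 15.9 kcal/mol reaction energy in electronic energy between the separate, relaxed molecules of the two sides at B3LYP/def2-SVP//B3LYP-D3(BJ)/def2-SVP in the gas phase. The third level gives an 11.3 kcal/mol reaction energy in electronic energy between the separate, relaxed molecules of the two sides at M06-2X/def2-TZVP//B3LYP-D3(BJ)/def2-SVP in the gas phase. The series closes with a 12.3 kcal/mol reaction energy in electronic energy between the separate, relaxed molecules of the two sides at ωB97M-V/def2-TZVP//B3LYP-D3(BJ)/def2-SVP in the gas phase.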